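Start with the ring of five reacting atoms at the saddle point of this step, `[CH:6]#[N+:3][NH-:9].O=[N+]([O-])c1ccc([C:7]#[CH:1])cc1>>O=[N+]([O-])c1ccc(-[c:7]2[nH:9][n:3][cH:6][cH:1]2)cc1`. Which atoms close it? Going round, they are C6, N3, N9, C7 and C1, and every bond that changes lies on that ring.

Now read the two partners. One of them, `[CH:6]#[N+:3][NH-:9]`, is a chain of three heavy atoms: C6 carries one hydrogen and a triple bond to N3, N3 bears a formal plus charge, and N9 bears a formal minus charge and one hydrogen. The other, `O=[N+]([O-])c1ccc([C:7]#[CH:1])cc1`, is a benzene ring with a nitro group on one carbon and, para to it, an alkyne. In that alkyne, C7 is the carbon joined to the benzene ring and C1 is the terminal carbon with its hydrogen.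

What has to happen? The chain has two ends, C6 and N9, and the alkyne has two carbons, C1 and C7. Which end meets which carbon? The product `O=[N+]([O-])c1ccc(-[c:7]2[cH:1][cH:6][n:3][nH:9]2)cc1` tells you: C6 is bonded to C1 and N9 to C7, so the carbon that bears the benzene ring stands next to N9, which still carries its hydrogen. That makes two new bonds, and a five-membered ring closes. Now count the hydrogens: C6, C1 and N9 each have one on both sides of the arrow, so none of them moves. The formal charges on N3 and N9 are gone in the product, and the nitro group comes through as drawn. C6-N3 and C1-C7, triple bonds in the partners, are ring bonds in the product.

What does it cost to reach the saddle point?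

No structure was relaxed in a solvent: each number there rests on single points at the gas-phase geometries and is set against the gas phase; energies are electronic, at B3LYP-D3(BJ)/def2-SVP, the barrier counted from the complex of the two partners; 0.5 kcal/mol or less counts as about the same. In the calculation this step has a barrier of 9.5 kcal/mol in the gas phase. With the conductor-like model, acetonitrile raises the barrier by 0.1 kcal/mol; toluene raises it by 0.1 kcal/mol: both count as about the same as in the gas phase. With SMD, acetonitrile lowers the barrier by 0.1 kcal/mol; toluene lowers it by 0.1 kcal/mol: both count as about the same as in the gas phase. The conductor-like model and SMD lie within 0.5 kcal/mol of each other in the barrier, for each solvent. By charge is meant the IAO charge. The labelled atoms are, as drawn, C6, N3 and N9 of the three-atom chain and C1 and C7 of the alkyne, and at them C6-C1 and N9-C7 form and C6-N3, C1-C7 and N3-N9 change in bond order. Signs aside, the labelled atoms bear 0.19 e less charge at the transition state than at the reactant end of the path. Take 100 steps computed alike whose labelled atoms bear over 0.10 e less charge, signs aside, at the transition state: acetonitrile in the conductor-like model lowers the barrier in 31 of them, leaves it about the same in 35 and raises it in 34; this step is among the 35 with about the same barrier; in SMD acetonitrile leaves this step's barrier about the same.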